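`[H]/N=[CH:7]/C.C=[C:6](C)[NH2:5]`

On seeing the two structures, the forecaster thought of a four-centre exchange of single bonds. The hydrogen H7 on the imine carbon C7 has to end on the amino nitrogen N5. The carbon C6 has to join C7 and let N5 go, so that ammonia leaves and the two carbon skeletons become one. The drawn reaction is `[H]/N=[CH:7]/C.C=[C:6](C)[NH2:5]>>[H]/N=[C:7](/C)[C:6](=C)C.[NH3:5]`.

How hard should such an exchange be? The forecaster reasoned that a ring of four reacting atoms would not let all the orbitals overlap in phase. It expected awkward angles at the migrating hydrogen and at the nitrogen. The forecaster argued that some polarisation between C6 and C7 should ease the making of the carbon-carbon bond. It also thought that the lone pair on N5 would be tied up with the neighbouring double bond, and it expected the hydrogen to find a reluctant acceptor there. The forecaster concluded that the barrier should be that of a difficult thermal four-centre process, moderated by the polar character and by the conjugation expected in the product.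

Where should the saddle point lie? The forecaster reasoned that the bonds traded would leave the energy change close to neutral. It inferred that the transition state should then be central. The hydrogen was expected to sit roughly midway between C7 and N5, and the forecaster thought that the contact to nitrogen would be the slightly shorter of the two.

Now the calculation, beginning with names: partner A is `[H]/N=[CH:7]/C`, which bears H7 and C7, and partner B is `C=[C:6](C)[NH2:5]`, which bears N5 and C6. The reacting atoms C7, H7, N5 and C6 form a ring of four atoms at the transition state.

Where is the hydrogen at the saddle point? The optimised structure has C7-H7 at 2.00 Å at the transition state, against C7-H7 at 1.11 Å at the reactant end of the path. On this breaking bond, the blind forecast of 1.38 Å for C7-H7 at the transition state is 0.62 Å shorter than the calculated value.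

What of the hydrogen's new partner? The same structure shows N5-H7 at 1.06 Å, set beside N5-H7 at 1.02 Å at the product end of the path. The blind forecast of 1.32 Å for N5-H7 at the transition state is 0.26 Å longer than the calculated value.

What are the two bonds at C6 doing meanwhile? The computed geometry places C6-C7 at 2.36 Å and C6-N5 at 1.50 Å. The motion across the saddle point has a single imaginary frequency of 557i cm-1, and of the stretching of the four forming and breaking bonds in the imaginary mode, C7-H7 makes up 90%.

How far has each bond come? A convention is needed here: by bond order is meant the Wiberg bond order in the IAO basis, by charge the IAO charge, at B3LYP-D3(BJ)/def2-SVP. For the hydrogen transfer, C7-H7 has covered 89% of the way to its product bond order at the transition state, and N5-H7 has covered 78% of the way to its product bond order. For the heavy atoms, C6-C7 has covered 25% of the way to its product bond order, and C6-N5 has covered 21% of the way to its product bond order. Over the whole set, the four forming and breaking bonds have made 53% of their change in bond order on average. As to the place of the saddle point on the path, the blind forecast that the transition state would be central holds: this is a central transition state.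

How high is the climb? For the energies, what follows is electronic energy at ωB97M-V/def2-TZVP on geometries from B3LYP-D3(BJ)/def2-SVP in the gas phase wherever nothing else is named, with each barrier counted from the separated molecules. The four-atom ring costs a barrier of 79.5 kcal/mol in electronic energy above the separated molecules at ωB97M-V/def2-TZVP//B3LYP-D3(BJ)/def2-SVP in the gas phase. Regarding that height, the blind forecast of 52.0 kcal/mol for the barrier in electronic energy above the separated molecules at ωB97M-V/def2-TZVP//B3LYP-D3(BJ)/def2-SVP in the gas phase lies 27.5 kcal/mol under the calculated value.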